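`O[CH3:4].[H]/N=[CH:8]/[N:9](N)N`

Four bonds have to be accounted for before any number is worth asking about. C4-C8 forms and H4-N9 forms; C4-H4 breaks and N9-C8 breaks. The whole step is `O[CH3:4].[H]/N=[CH:8]/[N:9](N)N>>[H]/N=[CH:8]/[CH2:4]O.N[NH:9]N`.

What do the drawn structures say? In `O[CH3:4]` the carbon C4 carries the hydroxyl group and the hydrogen H4. In `[H]/N=[CH:8]/[N:9](N)N` the imine carbon C8 is tied to N9, and N9 bears two amino groups. On the product side C8 holds C4 in `[H]/N=[CH:8]/[CH2:4]O`, while N9 has taken up H4 in `N[NH:9]N`. The two molecules trade partners. At the saddle point the reacting atoms C4, H4, N9 and C8 form a ring of four atoms.

What has to be known next is where the structures come from. The saddle point and the minima on both sides were optimised at B3LYP-D3(BJ)/def2-SVP in the gas phase; each other level is a single point on those structures. A convention is needed before an energy can be read: unless something else is named, an energy here is an electronic energy at B3LYP-D3(BJ)/def2-SVP in the gas phase, and a barrier is counted from the separated molecules.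

Two questions are open. How high is the barrier of this exchange? And by how much does the number differ once another level evaluates the same structures?

The second question comes before the first. Taking the other levels one after another, set against B3LYP-D3(BJ)/def2-SVP, M06-2X/def2-TZVP//B3LYP-D3(BJ)/def2-SVP raises the barrier, counted from the separated molecules, by 6.6 kcal/mol, both in electronic energy in the gas phase. For the remaining level, set against B3LYP-D3(BJ)/def2-SVP, ωB97M-V/def2-TZVP//B3LYP-D3(BJ)/def2-SVP raises the barrier, counted from the separated molecules, by 6.4 kcal/mol, both in electronic energy in the gas phase.

Now the barriers themselves, in the same order of levels: keeping the structures of the saddle point and of the minima on both sides as B3LYP-D3(BJ)/def2-SVP gave them, the barrier in electronic energy above the separated molecules in the gas phase is 67.8 kcal/mol at B3LYP-D3(BJ)/def2-SVP, 74.4 kcal/mol at M06-2X/def2-TZVP and 74.2 kcal/mol at ωB97M-V/def2-TZVP.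

One thing is still unknown: where do the products lie against the reactants? At the geometry's own level the calculation finds a reaction energy in electronic energy between the separate, relaxed molecules of the two sides at B3LYP-D3(BJ)/def2-SVP in the gas phase that comes to 10.1 kcal/mol. The next level in the order yields a reaction energy in electronic energy between the separate, relaxed molecules of the two sides at M06-2X/def2-TZVP//B3LYP-D3(BJ)/def2-SVP in the gas phase that comes to 7.6 kcal/mol. For the third level the computed value is a reaction energy in electronic energy between the separate, relaxed molecules of the two sides at ωB97M-V/def2-TZVP//B3LYP-D3(BJ)/def2-SVP in the gas phase that comes to 6.7 kcal/mol.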